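`[N-:3]=[N+:1]=[O:5].COC[CH:6]=[C:9](C)C>>COC[C@@H:6]1[O:5][N:1]=[N:3][C:9]1(C)C`

`[N-:3]=[N+:1]=[O:5].CCO[CH:6]=[C:9](C)C>>CCO[C@H:6]1[O:5][N:1]=[N:3][C:9]1(C)C`

The two reactions shown share their class: either one, taken from left to right as drawn, is a 1,3-dipolar cycloaddition of nitrous oxide to an alkene.

The nitrous oxide is the same on the left-hand side of the methoxymethyl member and the ethoxy member: a chain of three atoms, N3, N1 and O5, with N1 in the middle. Beside it, each member has an alkene whose double bond joins C6 and C9. C9 carries two methyl groups, and C6 carries one hydrogen and the group that varies. The right-hand side of each member is a single molecule with a ring of five atoms: C6, O5, N1, N3 and C9. That ring has two new bonds, O5-C6 and N3-C9. C6-C9 drops to a single bond, and O5-N1 drops to a single bond. The formal charges on N3 and N1 are gone on the right-hand side.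

The one group changed is the one on C6. The methoxymethyl member has a methoxymethyl group there, attached through its methylene carbon. The ethoxy member has an ethoxy group there, attached through its oxygen. On the left-hand side of each member, the group sits on C6, an alkene carbon whose bonds change. On the right-hand side, it sits on that same atom, now a ring carbon bonded to O5.

Right-hand side less left-hand side, taken between the separate, relaxed molecules of the two sides: that is either member's reaction energy; lower means more negative or less positive, and a lower member is named only where the two differ by more than 1.0 kcal/mol; at neither level is a structure relaxed again: reactants and products stand as optimised at B3LYP-D3(BJ)/def2-SVP; only the level changes; the reaction energies stay electronic and in the gas phase.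

At B3LYP-D3(BJ)/def2-SVP the methoxymethyl member shows a reaction energy of -10.6 kcal/mol, the ethoxy member one of -12.9 kcal/mol: a difference of 2.3 kcal/mol, and the ethoxy member lies lower.

At ωB97M-V/def2-TZVP, -15.4 kcal/mol is computed as the reaction energy of the methoxymethyl member, -18.4 kcal/mol as that of the ethoxy member, so that the ethoxy member lies 3.0 kcal/mol lower.

Subtracting the methoxymethyl member's reaction energy from the ethoxy member's gives the energy of a formal exchange: the ethoxy member's reaction forwards, the methoxymethyl member's backwards.

From B3LYP-D3(BJ)/def2-SVP to ωB97M-V/def2-TZVP, -4.8 kcal/mol is the shift of the methoxymethyl member's reaction energy and -5.5 kcal/mol that of the ethoxy member's: the difference goes from -2.3 kcal/mol to -3.0 kcal/mol, a change of 0.7 kcal/mol.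

The count for this class covers 245 pairs built from 216 reactions: 0.6 kcal/mol is the median size of a difference's change, 4.7 kcal/mol that of a reaction energy's shift; in eight pairs out of ten the change is 1.0 kcal/mol or less; a lower member can be named at B3LYP-D3(BJ)/def2-SVP in 179 pairs: at ωB97M-V/def2-TZVP the same member is lower in 163, the other in none, and the call is too close in 16; this pair was itself counted for the class.

If a pair is a new one of this class, take the difference at ωB97M-V/def2-TZVP to be its value at B3LYP-D3(BJ)/def2-SVP: within 1.0 kcal/mol of that value eight times out of ten; the ranking is kept in 163 of 179 ranked pairs; one reaction energy alone shifts by 4.7 kcal/mol in the median, at least double the 0.6 kcal/mol of a difference; the accuracy of either level is not what these counts test.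

Carried over unchanged, this pair's difference would be off by 0.7 kcal/mol, within the 1.0 kcal/mol allowed; and the ethoxy member keeps the lower reaction energy from B3LYP-D3(BJ)/def2-SVP to ωB97M-V/def2-TZVP.

How often such an estimate holds was counted on some computed cases of the class; for further cases it may hold less often.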